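`N#Cc1cccc([C:3]#[N+:8][O-:5])c1.CO[C:6]#[CH:4]>>CO[c:6]1[c:3](-c2cccc(C#N)c2)[n:8][o:5][cH:4]1`

`N#Cc1cccc([C:3]#[N+:8][O-:5])c1.C[C:6]#[CH:4]>>C[c:6]1[c:3](-c2cccc(C#N)c2)[n:8][o:5][cH:4]1`

Taken from left to right as drawn, each of the two reactions is a 1,3-dipolar cycloaddition of a nitrile oxide to an alkyne.

The single change between the two structures is the group on C6: the methoxy member has a methoxy group there, bound through its oxygen, and the methyl member has a methyl group. On the left-hand side of each reaction stand two separate molecules. One of them is common to both members: a benzene ring with a cyano group and, meta to it, a chain in which C3 is triply bonded to N8, N8 bears a formal positive charge and O5 a formal negative charge. The other is an alkyne, with C6 triply bonded to C4 and a hydrogen on C4. On the right-hand side of each reaction stands a single molecule, built on a new ring of five atoms, which runs C3, N8, O5, C4, C6 and back to C3. The benzene ring hangs on C3 of this ring. The right-hand side has two bonds that the left-hand side has not: the new bond C3-C6 and the new bond O5-C4. The triple bonds C3-N8 and C6-C4 are lost, and each of these two atom pairs remains joined by a bond of the new ring. The changed group stands on C6 on both sides, so it sits directly on an atom whose bonds change: on the left-hand side at one end of the alkyne, and on the right-hand side on the ring atom between C3 and C4.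

The structures of reactants and products were optimised once, at B3LYP-D3(BJ)/def2-SVP, and their harmonic frequencies come from that level too; a difference of 1.0 kcal/mol or less is too close to call; above that, the lower reaction energy is the more negative or less positive one; the level B3LYP-D3(BJ)/def2-SVP and the gas phase are common to the four reaction energies; one definition serves both members: right-hand side less left-hand side, taken between the separate, relaxed molecules of the two sides; each free energy is that of ideal gases at 1 atm and 298.15 K; a product that is one molecule has less free motion than the two reactants had, and only the free energy counts that loss of entropy.

For the reaction energy in electronic energy the calculation returns -86.6 kcal/mol for the methoxy member and -79.4 kcal/mol for the methyl member; the two differ by 7.2 kcal/mol, with the methoxy member the lower.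

Taken in free energy, the reaction energy is -67.8 kcal/mol in the methoxy member's case and -61.5 kcal/mol in the methyl member's; the methoxy member's reaction energy is the lower of the two, by 6.3 kcal/mol.

Subtracting the methoxy member's reaction energy from the methyl member's gives the energy of a formal exchange: the methyl member's reaction forwards, the methoxy member's backwards.

The step from electronic energy to free energy changes the reaction energy of the methoxy member by +18.8 kcal/mol and that of the methyl member by +17.9 kcal/mol; that takes the difference from +7.2 kcal/mol to +6.3 kcal/mol: a change of 0.9 kcal/mol.

For 245 counted pairs from 172 reactions of the class, one reaction energy shifts by 17.8 kcal/mol and a pair's difference by 0.7 kcal/mol (median sizes); in eight pairs out of ten the difference changes by 1.3 kcal/mol at most; of 156 pairs with a lower member in electronic energy, that member is still the lower in free energy in 143, the other one in none, and the call is too close in 13; this pair was itself counted for the class.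

In the case of one more pair from this class, the difference in electronic energy serves as the estimate in free energy, to within 1.3 kcal/mol eight times out of ten; the lower member stays the lower in 143 of 156 pairs that can be ranked; for a single reaction energy the median shift is 17.8 kcal/mol: at least twice a difference's 0.7 kcal/mol; whether the harmonic treatment is right in itself, these counts do not say.

For this pair the rule is off by 0.9 kcal/mol, a miss within the 1.3 kcal/mol that covers eight pairs in ten; in electronic energy as in free energy, the lower reaction energy belongs to the methoxy member.

How often such an estimate holds was counted on some computed cases of the class; for further cases it may hold less often.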